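`CS[CH:5]=[C:9]=O.CC(C)[CH:2]=[O:6]>>CS[C@H:5]1[C:9](=O)[O:6][C@H:2]1C(C)C` is the methylthio member, and `O=[C:9]=[CH:5]F.CC(C)[CH:2]=[O:6]>>CC(C)[C@H:2]1[C@@H:5](F)[C:9](=O)[O:6]1` is the fluoro member. The two reactions shown share their class: either one, taken from left to right as drawn, is a [2+2] cycloaddition of a ketene with a carbonyl compound to a beta-lactone.

Both reactions have the same aldehyde on the left-hand side, `CC(C)[CH:2]=[O:6]`, in which C2 bears an isopropyl group and a hydrogen and is double-bonded to O6. Beside it stands a ketene: C9 carries a doubly bonded oxygen and is double-bonded to C5, which bears a hydrogen and the varied group. The right-hand side of each reaction is a single molecule containing a four-membered ring. The atoms of that ring, in sequence, are C5, C9, O6 and C2. Two bonds are new on the right-hand side: C5-C2 forms, and C9-O6 forms. No connection between two atoms is gone, but C5-C9 drops to a single bond, and C2-O6 drops to a single bond. The one group that is changed stands on C5: a methylthio group, attached through its sulfur, in the methylthio member, and a fluorine atom in the fluoro member. C5 is itself an atom whose bonds change. On the left-hand side, the group sits on this ketene carbon, next to C9. On the right-hand side, it sits on the ring carbon between C9 and C2.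

The reaction energies compared are electronic ones, from the single level B3LYP-D3(BJ)/def2-SVP; a reaction energy is, for both members, the difference between the separate, relaxed molecules of the two sides, left-hand side subtracted from right-hand side; in the solvent model no structure is relaxed again: reactants and products stand as optimised in the gas phase; lower means further towards the negative; at 1.0 kcal/mol or less apart, two reaction energies are too close to call. The reaction energies in the gas phase are -31.5 kcal/mol (the methylthio member) and -45.3 kcal/mol (the fluoro member); the fluoro member's reaction energy is the lower of the two, by 13.8 kcal/mol. The methylthio member has a reaction energy of -31.4 kcal/mol in a conductor-like polarizable continuum model of toluene, the fluoro member one of -45.3 kcal/mol, so that the fluoro member lies 13.9 kcal/mol lower. The fluoro member's reaction energy less the methylthio member's equals the energy of an exchange on paper, in which the fluoro member's reaction runs forwards and the methylthio member's backwards. As the medium changes, the methylthio member's reaction energy shifts by +0.1 kcal/mol, the fluoro member's by 0.0 kcal/mol; that takes the difference from -13.8 kcal/mol to -13.9 kcal/mol: a change of 0.1 kcal/mol. From 357 reactions of this class 461 pairs were formed and counted: the median shift of a reaction energy is 0.2 kcal/mol in size, the median change of a difference 0.2 kcal/mol; eight in ten differences change by 0.4 kcal/mol or less; of 393 pairs with a lower member in the gas phase, that member is still the lower in the conductor-like model of toluene in 387, the other one in none, and the call is too close in 6; this pair was itself counted. For one more pair from the class, the difference in the gas phase is kept as the estimate in the conductor-like model of toluene, with 0.4 kcal/mol either way covering eight cases out of ten; the ranking is kept in 387 of 393 ranked pairs; in this class one reaction energy alone shifts no more than a difference changes: 0.2 kcal/mol against 0.2 kcal/mol in the median; the accuracy of the continuum model is not what these counts test. In this pair the difference changes by 0.1 kcal/mol, within the rule's 0.4 kcal/mol; in the gas phase as in the conductor-like model of toluene, the lower reaction energy belongs to the fluoro member.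

How often such an estimate holds was counted on some computed cases of the class; for further cases it may hold less often.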